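Both reactants as drawn, `Fc1c(F)c(F)c([C@@H:6]2[CH:8]=[CH:9][CH2:1]2)c(F)c1F` and `[CH:9]1=[CH:8][C@H:6](Cc2ccccc2)[CH2:1]1`, carry one group on the same ring carbon, C6. Each is a four-membered carbon ring with one double bond. C6 is bonded to C1 and to C8, and C8 is double-bonded to C9. Each product is an open diene: C6-C1 breaks, C6-C8 rises to a double bond, C9-C1 rises to a double bond, and C8-C9 drops to a single bond. The one change therefore sits on an atom whose ring bond breaks. In the pentafluorophenyl member the aryl ring is bonded directly to C6; in the benzyl member a methylene stands between C6 and the phenyl ring.

What could be said from these drawings alone? The forecaster reasoned that C6 would turn toward a planar, conjugated carbon at the transition state. The forecaster argued that a directly attached aryl ring would conjugate with that carbon, while a benzyl group would not, because its methylene would break the conjugation. The forecaster thought that an electron-poor ring would still delocalize the density gathering at C6. The forecaster expected the pentafluorophenyl member to have the lower barrier. It guessed a figure for the gap as well.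

What follows is electronic energy at ωB97M-V/def2-TZVP on geometries from B3LYP-D3(BJ)/def2-SVP in the gas phase wherever nothing else is named, with each barrier counted from the reactant at its lowest located minimum. On the order of the two members: the blind forecast that the pentafluorophenyl member would have the lower barrier holds: the barrier in electronic energy above the reactant at its lowest located minimum at ωB97M-V/def2-TZVP//B3LYP-D3(BJ)/def2-SVP in the gas phase for the pentafluorophenyl member, 32.1 kcal/mol, is lower than that for the benzyl member, 35.7 kcal/mol. The blind forecast of 2.5 kcal/mol for the gap by which the pentafluorophenyl member would lie below the other, both barriers taken in electronic energy above the reactant at its lowest located minimum at ωB97M-V/def2-TZVP//B3LYP-D3(BJ)/def2-SVP in the gas phase, came out 1.1 kcal/mol too small, which counts as a hit. Read from one member to the other, the barrier in electronic energy above the reactant at its lowest located minimum at ωB97M-V/def2-TZVP//B3LYP-D3(BJ)/def2-SVP in the gas phase of the pentafluorophenyl member lies 3.6 kcal/mol below that of the benzyl member.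

A barrier alone leaves the saddle points unexamined. The group stands on C6. The bond to ask about next is C6-C1: how long is it at each transition state, and how far has it come? Bond orders are Wiberg bond orders in the IAO basis, at B3LYP-D3(BJ)/def2-SVP. The two members are about the same in the C6-C1 distance and the share of its change in bond order that C6-C1 has made, all at the transition state.

Where does each transition state stand on the path as a whole? The transition state is central in both members.

That leaves the far end of the step: what separates the two products from their reactants? The reaction energy in electronic energy between the separate, relaxed molecules of the two sides at ωB97M-V/def2-TZVP//B3LYP-D3(BJ)/def2-SVP in the gas phase for the benzyl member, -9.8 kcal/mol, is higher than that for the pentafluorophenyl member, -11.7 kcal/mol.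

One check remains. What do the two barriers come to at the level of the geometries? The barrier in electronic energy above the reactant at its lowest located minimum at B3LYP-D3(BJ)/def2-SVP in the gas phase for the pentafluorophenyl member, 28.2 kcal/mol, is lower than that for the benzyl member, 33.4 kcal/mol.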